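Which groups sit on the reacting atoms? You can read them straight off the reaction as drawn: `C[N-:8][N+:9]#[C:3]C(F)(F)F.CN(C)[C:6]#[N:7]>>CN(C)[c:6]1[n:8](C)[n:9][c:3](C(F)(F)F)[n:7]1`. As drawn, from left to right, this step is a 1,3-dipolar cycloaddition of a nitrile imine to a cyano group. Start with the left-hand molecule, `C[N-:8][N+:9]#[C:3]C(F)(F)F`. Its chain runs N8, N9, C3: a methyl group stands on N8, which carries the negative formal charge, then comes N9 with the positive one, joined to C3 by a triple bond, and a trifluoromethyl group stands on C3. What about the partner, `CN(C)[C:6]#[N:7]`? Here a dimethylamino group stands on C6, and C6 is joined to N7 by a triple bond. Which new bonds do you have to draw? Two: C3-N7 forms, joining the carbon that bears the trifluoromethyl group to the cyano nitrogen, and N8-C6 forms, joining the methyl-bearing nitrogen to the cyano carbon. The product, `CN(C)[c:6]1[n:7][c:3](C(F)(F)F)[n:9][n:8]1C`, is a five-membered ring of C6, N8, N9, C3 and N7, with no formal charges. C3-N9 and N7-C6, each drawn triple on the left, are ring bonds there. Every structure stays as optimised in the gas phase; a solvent model changes the energy alone; barriers are told in electronic energy, at B3LYP-D3(BJ)/def2-SVP; each barrier stands above the separated molecules. This step's barrier stands at 2.4 kcal/mol in the gas phase and at 4.5 kcal/mol in a conductor-like polarizable continuum model of toluene, a shift of +2.1 kcal/mol with the change of medium. Looking at all 48 counted steps of this class, the shifts centre on a median of +2.1 kcal/mol, with eight of ten inside +1.2 kcal/mol to +2.6 kcal/mol; this step, itself counted, lies within that span. Turning to a further step of this class, add 2.1 kcal/mol to its barrier in the gas phase to estimate the one in the conductor-like model of toluene; the margin that goes with the estimate is 0.9 kcal/mol, the span's greatest distance from the median; that margin is on the change of medium alone. Put to this step, the rule gives 2.4 kcal/mol plus 2.1 kcal/mol, or 4.5 kcal/mol: to the tenth the barrier computed in the conductor-like model of toluene; with nothing added the gap would be 2.1 kcal/mol.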